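`[Rh+:6]<-1<-2<-3<-4([O:3]C(=[O:2])C)(<-[c]5(C)[c]1([c-]2(C)[c]3([c]54C)C)C)[N:1](OC)C(=O)c1c(n(CC2CC2)c(C)[cH:5]1)C`

Through this step the capping ring with its methyl groups stays on the metal, and N1, carrying its methoxy, stays on Rh6 too. The cyclopropylmethyl group on the pyrrole nitrogen and the amide carbonyl also come through untouched. Here is the step: `[Rh+:6]<-1<-2<-3<-4([O:3]C(=[O:2])C)(<-[c]5(C)[c]1([c-]2(C)[c]3([c]54C)C)C)[N:1](OC)C(=O)c1c(n(CC2CC2)c(C)[cH:5]1)C>>[Rh+:6]1<-2<-3<-4<-5(<-[c]6(C)[c]5(C)[c-]2([c]4([c]63C)C)C)([N:1](OC)C(=O)c2[c:5]1c(n(CC1CC1)c2C)C)<-[O:3]=C(C)[OH:2]`. The change drawn is a metalation of an aromatic carbon by rhodium, with the proton passed to a bound carboxylate. The ligands of Rh6 at the start include pentamethylcyclopentadienyl and acetate. Behind energies and geometries stands a neural network potential named OrbMol v2. Reading outward from the metal, the amide carbonyl carbon sits on the pyrrole carbon beside C5, and a methyl group sits on the other neighbour of C5. At the start C5 is within reach of Rh6, a contact that is not drawn. In the drawing Rh6-C5 and H5-O2 form while C5-H5 breaks. After the step, C5 sits on Rh6 in a new ring that also holds N1 and the amide carbonyl carbon, and the former acetate stays on the metal through O3, with the former H5 now on O2. The whole is neutral, as the charges drawn on the metal and on its ring cancel. The forecast came first; its author had the kind of step, the drawing and a short note on the start, and no number.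

The forecaster took the metal for a cationic half-sandwich rhodium centre with the free carbonyl oxygen O2 as its internal base, and reasoned that the contact of C5 with Rh6 had already paid much of the cost of bringing the ring carbon in, which pointed to a moderate barrier. The electron-rich pyrrole seemed ready to donate to the metal and to give the saddle point some electrophilic character, which the forecaster counted as a further help. Mild crowding from the neighbouring ring methyl against the bulky ring on rhodium went on the other side of the ledger, while the methoxy on N1 was judged mostly a spectator and the cyclopropylmethyl group remote. The metallacycle fused to the pyrrole looked somewhat strained but workable. For the end of the step, the forecaster set a strong new bond from rhodium to carbon against the swap of acetate for neutral acetic acid, a weaker ligand that stays attached in the gas phase, and judged the two nearly cancelling, with a slight downhill balance from the chelate. At the transition state the forecaster pictured the proton roughly midway in a concerted transfer, with C5-H5 clearly stretched and Rh6-C5 nearly formed, only slightly longer than in the product.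

Now for what the calculation returned, starting with the atoms in motion. Before the step C5-H5 is 1.08 Å, at the transition state 1.35 Å, and the forecast of 1.36 Å for C5-H5 at the saddle point turned out 0.01 Å too long. Rh6-C5 passes from 2.38 Å through 2.15 Å in the transition structure to 2.03 Å; the guess for Rh6-C5 at the saddle, 2.21 Å, lay 0.06 Å too long. H5-O2 goes from 1.29 Å in the transition state to 0.99 Å after the step, and the angle C5-H5-O2 is 173° in the transition state. Around the metal, the angle N1-Rh6-C5 is 77° at the saddle point and 77° after the step, and at the saddle point the angle O3-Rh6-C5 comes to 98°. Rh6-O3 runs from 2.09 Å before the step to 2.13 Å in the transition structure and to 2.20 Å after the step.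

Next come the energies, the figures you will want for planning. OrbMol v2 approximates ωB97M-V/def2-TZVPD, and a small network trained at that level on similar steps corrected its electronic energies. The barrier starts from the form with a free carboxylate arm, not from the chelate. Gas-phase electronic energy is meant, counted from the first minimum. On that scale the step takes a climb of 15.0 kcal/mol to the saddle point. The barrier belongs to one initial conformer. The guess of 14.0 kcal/mol for the barrier was 1.0 kcal/mol too low. The second minimum sits 6.9 kcal/mol above the first, and the forecast of -3.0 kcal/mol for the end minus the start proved 9.9 kcal/mol too low. Electronic energies include no zero-point energy, and a hydrogen moves in this step. Only this step of the cycle was computed.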